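`COc1ccc(cc1)-c1ccc(S(=O)(N[C@H:3](C(=O)O)[C@H:5]2[CH2:6][CH2:8][CH2:2][C@@H:1]([OH:7])[CH2:4]2)=O)cc1`

The methoxy-capped biaryl, the sulfonamide link and the acid on C3 stay the same on both sides of this step. Here is the molecule: `COc1ccc(cc1)-c1ccc(S(=O)(N[C@H:3](C(=O)O)[C@H:5]2[CH2:6][CH2:8][CH2:2][C@@H:1]([OH:7])[CH2:4]2)=O)cc1`. Now look at the six-membered ring C5-C6-C8-C2-C1-C4, which carries all the motion. C3 hangs on C5, O7 hangs on C1, and C4 lies between those two ring carbons. What does that ring do? No bond forms or breaks: this is a cyclohexane ring leaving its chair. Which chair do you start from? The chair is the one in which C3 on C5 is equatorial and O7 on C1 is equatorial. And what lies at each end of the step? The two minima are a chair and a twist-boat. Both energies and geometries were obtained with a neural network potential named OrbMol v2.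

The forecaster, given only the drawing and the motion, began with the bare ring: leaving the chair meant passing a region where several ring torsions were forced towards eclipsing, and that set the baseline. The hydroxyl on C1 was judged too small to add anything, and the branched group through C3 was expected to cost little in the twist-boat, where both substituents could take roughly pseudo-equatorial positions. On the way up, the forecaster added a slight extra cost, as the branched carbon C5 had to pass its neighbours C4 and C6. A counter-effect was then weighed: in the gas phase the twist-boat brought O7 nearer the space above the ring, where the hydroxyl could reach towards the acid or sulfonamide for a weak hydrogen bond. That contact needed a favourable twist, and the start might already hold an internal contact of its own, so only a small stabilisation was allowed. The distant biaryl was treated as a spectator. The forecaster therefore committed to a barrier near the parent value and an end point a little below the parent's.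

What did the calculation give? The zero is the starting form, in gas-phase electronic energy, if nothing else is said. From the chair, the ring makes a climb of 9.5 kcal/mol in electronic energy to the saddle point. The path was traced from one starting conformer. With thermal terms added, you get 10.4 kcal/mol as the free energy of activation at 298 K (low modes treated after Grimme). Where does the step land? The second minimum sits 5.7 kcal/mol above the first in electronic energy. In free energy at 298 K the end lies at 6.1 kcal/mol against the start. From those figures you also read off a barrier of 3.8 kcal/mol in electronic energy for the way back. And the ring's shape along the path? In the chair the total pucker of the ring is 0.57 Å, at the top 0.59 Å, in the twist-boat 0.77 Å. The potential was trained to match ωB97M-V in def2-TZVPD. How did the forecast fare on the barrier? For the barrier in electronic energy the guess stood at 10.8 kcal/mol, 1.3 kcal/mol too high. And on the end point? On end minus start in electronic energy the forecaster gave 5.2 kcal/mol, which is 0.5 kcal/mol too low. The inverted chair lies beyond this step and was not calculated.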